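`C[Si](C)(C)O[C:3]1=[CH:4][C:7](=O)[C@H:8]1Cl`

At the saddle point of this ring opening, how long is the C7-C8 bond, and how much of it is left?

Let us put the step on the board: `C[Si](C)(C)O[C:3]1=[CH:4][C:7](=O)[C@H:8]1Cl>>C[Si](C)(C)O/[C:3]([CH:4]=[C:7]=O)=[CH:8]\Cl`.

The step drawn here, read from left to right, is an electrocyclic ring opening of a cyclobutenone to a vinylketene.

We begin with the left-hand structure. It holds a four-membered carbon ring. Walking round it, C3 is bonded to C4 by a double bond, C4 is bonded to C7, C7 is bonded to C8, and C8 is bonded back to C3. C3 carries the trimethylsilyloxy group, C4 carries a hydrogen, C7 is the carbonyl carbon, and C8 carries the chlorine and a hydrogen. On the right-hand side the ring is gone, and we have an open chain. C3 keeps the trimethylsilyloxy group and is double-bonded to C8, while C4 is double-bonded to C7, which keeps its oxygen.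

Reading the two drawings against each other, one bond breaks, C7-C8, and none forms. C7-C4 rises to a double bond, C3-C8 rises to a double bond, and C4-C3 drops to a single bond. That is a lot of rearrangement for a single bond cleavage, and it leaves us with some open questions.

We need our terms fixed: by bond order is meant the Wiberg bond order in the IAO basis, by charge the IAO charge, at B3LYP-D3(BJ)/def2-SVP. Now, how far has the breaking bond gone at the saddle point? Have the three neighbouring bonds moved with it? And which end of the parting bond takes on negative charge?

Take the breaking bond. The calculation has a C7-C8 distance of 1.57 Å at the reactant end of the path and a C7-C8 distance of 2.16 Å at the transition state. The optimised structure carries a bond order of 0.36 for C7-C8, and C7-C8 has covered 62% of the way to its product bond order.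

What about the three bonds around it? At the same point we find a bond order of 1.39 for C7-C4, a bond order of 1.27 for C3-C8 and a bond order of 1.27 for C4-C3.

Where does this place the saddle point between the two ends? The saddle point is late, and the path has a single stage.

Now the charges on the two parting carbons. At the chlorine-bearing end we read C8 with a charge of -0.18 e at the reactant end of the path and C8 with a charge of -0.32 e at the transition state. At the carbonyl end we read C7 with a charge of 0.37 e at the reactant end of the path and C7 with a charge of 0.40 e at the transition state.

That leaves the energies, and we state our convention: the level is ωB97X-D/def2-SVP//B3LYP-D3(BJ)/def2-SVP in the gas phase, the energies are given in electronic energy and a barrier is counted from the minimum at the reactant end of the path, unless something else is named.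

How high is the climb to this saddle point? The calculation arrives at a barrier of 27.3 kcal/mol at ωB97X-D/def2-SVP//B3LYP-D3(BJ)/def2-SVP in the gas phase, in electronic energy, above the minimum at the reactant end of the path.

And where does the step end, once the open chain has relaxed? The two minima are separated by a 9.6 kcal/mol reaction energy at ωB97X-D/def2-SVP//B3LYP-D3(BJ)/def2-SVP in the gas phase, in electronic energy, between the minima at the two ends of the path.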